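How high is the barrier for this step, and how far does that number differ from one level of theory to another?

The bonds to be made and broken can be read off the drawing, `C/[N:5]=[C:3](\C(F)(F)F)[O:6][c:4]1ccc([N+](=O)[O-])cc1>>C[N:5]([C:3](C(F)(F)F)=[O:6])[c:4]1ccc([N+](=O)[O-])cc1`: C4-N5 forms and C4-O6 breaks. C4 is the ring carbon across the ring from the nitro group, and on the left it is bound to O6, while on the right it is bound to N5. C3 keeps both of its neighbours, O6 and N5, and it also keeps the trifluoromethyl group; the methyl group stays on N5. Around C3 the drawing changes too: O6-C3 rises to a double bond and C3-N5 drops to a single bond. Both sides hold the same atoms, and C4 changes its partner from O6 to N5.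

The step drawn here, read from left to right, is a Chapman rearrangement.

The saddle point and the minima on both sides were optimised at B3LYP-D3(BJ)/def2-SVP in the gas phase, and every other level you will meet here is a single point on those geometries. That leaves three questions for us. What barrier does each level give? What reaction energy does each level give? And how far does the barrier at each other level lie from the one at the geometry's own level?

What follows is electronic energy at B3LYP-D3(BJ)/def2-SVP in the gas phase wherever nothing else is named, with each barrier counted from the reactant at its lowest located minimum. Begin with the geometry's own level, which has a barrier in electronic energy above the reactant at its lowest located minimum at B3LYP-D3(BJ)/def2-SVP in the gas phase that comes to 40.5 kcal/mol. Next comes a barrier in electronic energy above the reactant at its lowest located minimum at B3LYP-D3(BJ)/6-31G(d)//B3LYP-D3(BJ)/def2-SVP in the gas phase that comes to 40.1 kcal/mol. Then there is a barrier in electronic energy above the reactant at its lowest located minimum at M06-2X/def2-TZVP//B3LYP-D3(BJ)/def2-SVP in the gas phase that comes to 43.2 kcal/mol. The remaining level gives a barrier in electronic energy above the reactant at its lowest located minimum at ωB97X-D/def2-TZVP//B3LYP-D3(BJ)/def2-SVP in the gas phase that comes to 39.7 kcal/mol.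

Now take the two ends of the step, product against reactant. Here the geometry's own level has a reaction energy in electronic energy between the separate, relaxed molecules of the two sides at B3LYP-D3(BJ)/def2-SVP in the gas phase that comes to -19.8 kcal/mol. Next comes a reaction energy in electronic energy between the separate, relaxed molecules of the two sides at B3LYP-D3(BJ)/6-31G(d)//B3LYP-D3(BJ)/def2-SVP in the gas phase that comes to -18.7 kcal/mol. Then there is a reaction energy in electronic energy between the separate, relaxed molecules of the two sides at M06-2X/def2-TZVP//B3LYP-D3(BJ)/def2-SVP in the gas phase that comes to -18.0 kcal/mol. The remaining level gives a reaction energy in electronic energy between the separate, relaxed molecules of the two sides at ωB97X-D/def2-TZVP//B3LYP-D3(BJ)/def2-SVP in the gas phase that comes to -20.5 kcal/mol.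

Back to the barrier, then, with each level set against the geometry's own level, in the same order as before. Going from B3LYP-D3(BJ)/def2-SVP to B3LYP-D3(BJ)/6-31G(d)//B3LYP-D3(BJ)/def2-SVP, in electronic energy in the gas phase, moves the barrier, counted from the reactant at its lowest located minimum, by 0.4 kcal/mol, which counts as about the same. Next, going from B3LYP-D3(BJ)/def2-SVP to M06-2X/def2-TZVP//B3LYP-D3(BJ)/def2-SVP, in electronic energy in the gas phase, raises the barrier, counted from the reactant at its lowest located minimum, by 2.7 kcal/mol. Then, going from B3LYP-D3(BJ)/def2-SVP to ωB97X-D/def2-TZVP//B3LYP-D3(BJ)/def2-SVP, in electronic energy in the gas phase, moves the barrier, counted from the reactant at its lowest located minimum, by 0.9 kcal/mol, which counts as about the same.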